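Which carbon of the alkene ends up bonded to oxygen when these two partners meet? I start with the structures and nothing else. The dipole is `COC(=O)C[N+:2](=[CH2:3])[O-:7]`. The alkene is `CC[C:8](C)=[CH2:5]`. I fix the atoms now. N2 is the middle atom of the dipole and carries the arm with the ester group. C3 is its carbon end. O7 is its oxygen end. C8 bears a methyl and an ethyl group. C5 is the methylene end of the alkene.

Two new bonds must form, and a ring of five atoms closes. C3-N2 drops to a single bond. C5-C8 drops to a single bond. Now the fork. One way forms C3-C5 and O7-C8, and I write it out: `COC(=O)C[N+:2](=[CH2:3])[O-:7].CC[C:8](C)=[CH2:5]>>CC[C@:8]1(C)[O:7][N:2](CC(=O)OC)[CH2:3][CH2:5]1`. Here the substituted carbon lands on oxygen. The other way forms C3-C8 and O7-C5: `COC(=O)C[N+:2](=[CH2:3])[O-:7].CC[C:8](C)=[CH2:5]>>CC[C@:8]1(C)[CH2:3][N:2](CC(=O)OC)[O:7][CH2:5]1`. Here the substituted carbon lands on carbon. Each way goes by two names, exo and endo, and the reference group for those names is the methyl group on the alkene. That gives me four paths to follow.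

How far has each new bond come at each transition state? How high is each barrier? Do the two paths of one way stay together? I ask those in turn.

For the yardstick, bond orders are Wiberg bond orders in the IAO basis, at B3LYP-D3(BJ)/def2-SVP. I take the exo path with the substituted carbon at oxygen. C3-C5 stands at 39% of its change in bond order at the transition state of the exo substituted carbon at oxygen path, and O7-C8 stands at 30% of its change in bond order. The saddle point there has a synchronicity of 0.87 at the transition state of the exo substituted carbon at oxygen path. I move to its endo partner. C3-C5 stands at 38% of its change in bond order at the transition state of the endo substituted carbon at oxygen path, and O7-C8 stands at 30% of its change in bond order. This saddle point has a synchronicity of 0.89 at the transition state of the endo substituted carbon at oxygen path. Now the other way, exo path again. C3-C8 stands at 41% of its change in bond order at the transition state of the exo substituted carbon at carbon path, and O7-C5 stands at 36% of its change in bond order. I note a synchronicity of 0.94 at the transition state of the exo substituted carbon at carbon path. Its endo partner remains. C3-C8 stands at 42% of its change in bond order at the transition state of the endo substituted carbon at carbon path, and O7-C5 stands at 37% of its change in bond order. I note a synchronicity of 0.94 at the transition state of the endo substituted carbon at carbon path.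

Now the heights. Unless something else is named, barriers are counted from the separated molecules and given in electronic energy, in the gas phase, at ωB97M-V/def2-TZVP//B3LYP-D3(BJ)/def2-SVP. I set all four in a row: in rising order of the barrier in electronic energy above the separated molecules at ωB97M-V/def2-TZVP//B3LYP-D3(BJ)/def2-SVP in the gas phase: the endo substituted carbon at oxygen path, 11.3 kcal/mol, and the exo substituted carbon at oxygen path, 11.8 kcal/mol, about the same; the exo substituted carbon at carbon path, 16.3 kcal/mol, and the endo substituted carbon at carbon path, 17.1 kcal/mol, about the same.

The pair at oxygen needs a close look: the barrier in electronic energy above the separated molecules at ωB97M-V/def2-TZVP//B3LYP-D3(BJ)/def2-SVP in the gas phase of the exo substituted carbon at oxygen path and that of the endo substituted carbon at oxygen path lie 0.5 kcal/mol apart, which counts as about the same. On that pair I stop at this: the endo substituted carbon at oxygen path and the exo substituted carbon at oxygen path lie too close to name a winner. Now I cross the fork: the barrier in electronic energy above the separated molecules at ωB97M-V/def2-TZVP//B3LYP-D3(BJ)/def2-SVP in the gas phase of the endo substituted carbon at oxygen path lies 5.0 kcal/mol below that of the exo substituted carbon at carbon path. On the endo side, the barrier in electronic energy above the separated molecules at ωB97M-V/def2-TZVP//B3LYP-D3(BJ)/def2-SVP in the gas phase of the endo substituted carbon at oxygen path lies 5.8 kcal/mol below that of the endo substituted carbon at carbon path. Over all four paths I get a range of 5.8 kcal/mol between the lowest and the highest value of the barrier in electronic energy above the separated molecules at ωB97M-V/def2-TZVP//B3LYP-D3(BJ)/def2-SVP in the gas phase in the series.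

Where on the path does each transition state stand? The transition state is early in all four paths.

Now the reaction energies. In rising order of the reaction energy in electronic energy between the separate, relaxed molecules of the two sides at ωB97M-V/def2-TZVP//B3LYP-D3(BJ)/def2-SVP in the gas phase: the endo substituted carbon at oxygen path, -39.4 kcal/mol, and the exo substituted carbon at oxygen path, -39.4 kcal/mol, about the same; the exo substituted carbon at carbon path, -35.5 kcal/mol, and the endo substituted carbon at carbon path, -34.8 kcal/mol, about the same. Does the reaction energy go along with the barrier here? Among the four paths, in every pair that differs in both, the lower barrier in electronic energy above the separated molecules at ωB97M-V/def2-TZVP//B3LYP-D3(BJ)/def2-SVP in the gas phase goes with the lower reaction energy between the separate, relaxed molecules of the two sides.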